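As drawn, `CC(=O)N(C)[C:6]1=[CH:9][C@H:2]2O[C@@H:7]1[CH:5]=[CH:8]2` is a bicycle in which one oxygen atom bridges C2 and C7. The two other bridges are two-carbon units: a double bond joins C6 to C9, and a second joins C5 to C8. The amide group stands on C6, with its nitrogen bonded directly to that carbon and carrying a methyl and an acetyl group. C7 is the bridgehead next to C6, and C2 is the bridgehead next to C9. C5, C8 and C9 each bear one hydrogen. The amide group is thus the one feature that sets the two carbon bridges apart.

The two bridgeheads can release either bridge. On path 1, C2-C8 and C7-C5 break: `CC(=O)N(C)[C:6]1=[CH:9][C@H:2]2O[C@@H:7]1[CH:5]=[CH:8]2>>CC(=O)N(C)[c:6]1[cH:9][cH:2]o[cH:7]1.[CH:8]#[CH:5]`. Carbons C5 and C8 leave as `C#C`, and the amide group stays on the ring of `CC(=O)N(C)[c:6]1[cH:9][cH:2]o[cH:7]1`. On path 2, C2-C9 and C7-C6 break: `CC(=O)N(C)[C:6]1=[CH:9][C@H:2]2O[C@@H:7]1[CH:5]=[CH:8]2>>CC(=O)N(C)[C:6]#[CH:9].o1[cH:2][cH:8][cH:5][cH:7]1`. Carbons C6 and C9 leave as `[CH:9]#[C:6]N(C)C(C)=O`, which carries the amide group away, and the unsubstituted ring `[cH:5]1[cH:8][cH:2]o[cH:7]1` remains. In each case the oxygen stays bonded to C2 and C7 and ends in a furan ring. On path 1, C2-C9 and C6-C7 gain double-bond character as that ring takes shape; on path 2, the same role falls to C2-C8 and C5-C7.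

The forecaster asked where the amide group would do the most good at the transition state. The forecaster reasoned that the nitrogen on C6 could donate into a vacancy developing at C6 as C7-C6 lengthens. The forecaster mistook the amide-bearing alkene on path 1 for a spectator, though its π bond takes part in the reaction, and so judged that the amide group would give the breaking bonds little direct help. The forecaster thought that the nitrogen-substituted alkyne of path 2 would be stabilised by conjugation. The forecaster reasoned that any benefit of keeping the amide group on the furan would arrive mainly after the transition state. The forecaster expected that path 2 would have the lower barrier.

The level is ωB97M-V/def2-TZVP//B3LYP-D3(BJ)/def2-SVP in the gas phase and the energies are given in electronic energy, unless something else is named; a barrier is counted from the reactant at its lowest located minimum. The blind forecast that path 2 would have the lower barrier does not hold: the barrier in electronic energy above the reactant at its lowest located minimum at ωB97M-V/def2-TZVP//B3LYP-D3(BJ)/def2-SVP in the gas phase on path 2, 44.4 kcal/mol, and that on path 1, 43.4 kcal/mol, are about the same.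

The next matter is the state of the breaking bonds at each saddle point, two bonds to follow on each path. By bond order is meant the Wiberg bond order in the IAO basis, at B3LYP-D3(BJ)/def2-SVP. On path 1, C2-C8 stands at 61% of its change in bond order at the transition state of path 1, and C7-C5 stands at 59% of its change in bond order. At the transition state of path 1, C2-C8 and C7-C5 are about equally far along. On average the two breaking bonds stand at 60% of their change in bond order at the transition state of path 1. On path 2, C2-C9 stands at 53% of its change in bond order at the transition state of path 2, and C7-C6 stands at 69% of its change in bond order. On average the two breaking bonds stand at 61% of their change in bond order.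

Returning to the heights of the two saddle points, the barrier in electronic energy above the reactant at its lowest located minimum at ωB97M-V/def2-TZVP//B3LYP-D3(BJ)/def2-SVP in the gas phase of path 1 and that of path 2 lie 1.0 kcal/mol apart, which counts as about the same. Path 1 and path 2 lie too close to name a winner.

What, then, can be said of the two transition states side by side? On the distance the breaking bonds have covered, the mean share of their change in bond order that the two breaking bonds have made at the transition state of path 2, 61%, and that at the transition state of path 1, 60%, are about the same. How evenly the two bonds of a path move is a separate question, and there the synchronicity at the transition state of path 1, 0.98, is larger than that at the transition state of path 2, 0.88. As for the place of the saddle point along the path, the transition state is late in both paths.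

The fork also ends in two different pairs of molecules, one holding the amide group in the ring and the other holding it on the departing unit. For these pairs, the reaction energy in electronic energy between the separate, relaxed molecules of the two sides at ωB97M-V/def2-TZVP//B3LYP-D3(BJ)/def2-SVP in the gas phase on path 1, 19.1 kcal/mol, is higher than that on path 2, 17.1 kcal/mol. Last stands the pair of barriers that belongs to the optimised structures themselves: the barrier in electronic energy above the reactant at its lowest located minimum at B3LYP-D3(BJ)/def2-SVP in the gas phase on path 2, 37.6 kcal/mol, and that on path 1, 38.6 kcal/mol, are about the same.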